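`CC[CH:8]([OH:4])[CH2:9]N.[CH2:6]=[CH2:2]`

The bonds of this step change in a ring of six atoms at the saddle point, H4, O4, C8, C9, C2 and C6, in the reaction `CC[CH:8]([OH:4])[CH2:9]N.[CH2:6]=[CH2:2]>>CC[CH:8]=[O:4].N[CH2:9][CH2:2][CH3:6]`. A carbon-carbon bond forms, a carbon-hydrogen bond forms, a carbon-carbon bond breaks, a hydrogen-oxygen bond breaks, a carbon-oxygen single bond becomes a double bond and a carbon-carbon double bond becomes a single bond: this step and the other members of its class, steps that start from two molecules, taken from a public data set and computed anew, share this pattern of bonds. For the class it counts which bonds change and which of them share an atom, nothing else in the molecules; no member has more than 10 non-hydrogen atoms. The amino alcohol `CC[CH:8]([OH:4])[CH2:9]N` is a chain of four carbons. Its C8 bears the hydroxyl group, made up of O4 and H4, along with an ethyl group and one hydrogen, and is bonded to C9, a methylene carbon that carries the amino group. The other molecule, `[CH2:6]=[CH2:2]`, is ethene: C2 and C6 are joined by a double bond, and each carries two hydrogens. H4-O4 breaks and C6-H4 forms, which hands the hydroxyl hydrogen from O4 to the ethene carbon C6. C9-C8 breaks and C9-C2 forms, which joins the amino-bearing methylene carbon to the other ethene carbon. C8-O4 rises to a double bond, and C2-C6 drops to a single bond. The products are propanal, `CC[CH:8]=[O:4]`, in which C8 is now an aldehyde carbon, and propylamine, `[CH3:6][CH2:2][CH2:9]N`, whose new chain runs from C9 through C2 to C6, now a methyl end bearing the former H4. The two barriers are taken from the separated molecules; one level serves throughout, B3LYP-D3(BJ)/def2-SVP in the gas phase, for geometries and harmonic frequencies too; in this class two molecules meet at the saddle point. To the electronic barrier is added the change in zero-point energy, the energy that a molecule's vibrations keep even at absolute zero. This step's barrier goes from 78.9 kcal/mol in electronic energy to 75.6 kcal/mol with zero-point energy: by -3.3 kcal/mol. In the 67 steps counted for this class the median correction is -2.2 kcal/mol, four in five from -3.3 kcal/mol to -1.3 kcal/mol; this step's correction lies at the lower end of that range. The rule to carry over: electronic barrier less 2.2 kcal/mol gives the barrier with zero-point energy, within 1.1 kcal/mol for at least four in five counted steps. On this step the rule predicts 76.7 kcal/mol, the calculation finds 75.6 kcal/mol, 1.1 kcal/mol away, inside the margin. With the geometries unchanged, a better level, ωB97M-V/def2-TZVP, gives this step an electronic barrier of 91.7 kcal/mol.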